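`O=c1o[cH:5][cH:8][cH:2][c:6]1C(F)(F)F.Br[C:3]#[CH:7]>>O=C1O[C@@H:5]2[CH:8]=[CH:2][C@@:6]1(C(F)(F)F)[C:3](Br)=[CH:7]2`

`O=c1o[cH:5][cH:8][cH:2][c:6]1C(F)(F)F.[CH:3]#[CH:7]>>O=C1O[C@H:5]2[CH:8]=[CH:2][C@:6]1(C(F)(F)F)[CH:3]=[CH:7]2`

One class holds both reactions shown: taken from left to right as drawn, either one is a Diels-Alder reaction of a 2-pyrone with an alkyne.

Both reactions start from the same ring molecule: six ring atoms, five of them carbon and one oxygen, with a carbonyl group next to that oxygen and the trifluoromethyl group on C6. On the left-hand side of the bromo member this ring stands beside an alkyne with bromine on C3 and hydrogen on C7; on the left-hand side of the hydrogen member it stands beside the unsubstituted alkyne, with hydrogen on both C3 and C7. Each right-hand side is one bicyclic molecule in which C5 and C6 are joined by three bridges of two atoms each: the ring oxygen with the carbonyl carbon, C8 with C2, and C7 with C3. In both reactions the right-hand side has two new bonds, C6-C3 and C5-C7. The triple bond C3-C7 is a double bond there. C2-C8 rises to a double bond, C6-C2 drops to a single bond, and C8-C5 drops to a single bond. The one changed group is the substituent on C3: bromine in the bromo member, hydrogen in the hydrogen member. On each side it sits directly on C3, an atom of the new bond C6-C3.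

Either member's reaction energy is a difference between the separate, relaxed molecules of the two sides: right-hand side less left-hand side; a difference of 1.0 kcal/mol or less is too close to call; above that, the lower reaction energy is the more negative or less positive one; the reaction energies compared are electronic ones, for the gas phase; the structures of reactants and products were optimised once, at B3LYP-D3(BJ)/def2-SVP, and both levels use them.

The bromo member has a reaction energy of -39.9 kcal/mol at B3LYP-D3(BJ)/def2-SVP, the hydrogen member one of -38.8 kcal/mol: a difference of 1.1 kcal/mol, and the bromo member lies lower.

At B3LYP-D3(BJ)/def2-TZVP the reaction energy of the bromo member is -32.8 kcal/mol and that of the hydrogen member -31.8 kcal/mol, 1.0 kcal/mol from each other: no lower member is named.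

The difference, the hydrogen member's reaction energy less the bromo member's, is what a formal exchange would cost or give: the hydrogen member's reaction forwards together with the bromo member's backwards.

The shifts from B3LYP-D3(BJ)/def2-SVP to B3LYP-D3(BJ)/def2-TZVP are +7.1 kcal/mol (the bromo member) and +7.0 kcal/mol (the hydrogen member); that takes the difference from +1.1 kcal/mol to +1.0 kcal/mol: a change of 0.1 kcal/mol.

From 320 reactions of this class 550 pairs were formed and counted: signs aside, the median is 7.0 kcal/mol for a reaction energy's shift and 0.6 kcal/mol for a difference's change, and 1.0 kcal/mol bounds the change in eight pairs out of ten; a lower member is named at B3LYP-D3(BJ)/def2-SVP in 430 pairs; at B3LYP-D3(BJ)/def2-TZVP that member stays lower in 391, gives way in none, and the call is too close in 39; this pair was itself counted for the class.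

In the case of one more pair from this class, the difference at B3LYP-D3(BJ)/def2-SVP is kept as the estimate at B3LYP-D3(BJ)/def2-TZVP, with 1.0 kcal/mol either way covering eight cases out of ten; the lower member stays the lower in 391 of 430 pairs that can be ranked; one reaction energy alone shifts by 7.0 kcal/mol in the median, at least double the 0.6 kcal/mol of a difference; whether either level is right in itself, these counts do not say.

For this pair the rule is off by 0.1 kcal/mol, a miss within the 1.0 kcal/mol that covers eight pairs in ten; the bromo member lies lower at B3LYP-D3(BJ)/def2-SVP, while at B3LYP-D3(BJ)/def2-TZVP no lower member can be named.

How often such an estimate holds was counted on some computed cases of the class; for further cases it may hold less often.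

On the same geometries the more reliable ωB97M-V/def2-TZVP gives reaction energies of -42.0 kcal/mol for the bromo member and -40.6 kcal/mol for the hydrogen member.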